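In `CCC[C-:2]([CH:9]=[CH2:4])[N+:1]#[C:6]C>>CCC[C:2]1=[CH:9][CH2:4][C:6](C)=[N:1]1`, which bonds have to be made and broken, and how far does the barrier of this step depend on the calculation behind it?

As drawn, from left to right, this step is a 1,5-electrocyclisation of a C-vinyl nitrile ylide.

Take the bonds in turn. The one bond that has to be made is C6-C4, between the two ends of the open chain. No pair of atoms bonded in the reactant comes apart, so what remains are changes of bond order. C9-C4 drops to a single bond, and C2-C9 rises to a double bond. The triple bond at N1 is drawn as a double bond in the product.

Now look at what sits at each of these atoms in the reactant. C4 is the methylene end of the vinyl group and carries two hydrogens. C9 is the inner carbon of that vinyl group and carries one hydrogen. C2 is bonded to C9, to N1 and to a propyl group; it has no hydrogen and bears the formal negative charge. N1 bears the formal positive charge and has two neighbours, C2 and C6. C6 is the other end of the triple bond and carries a methyl group. Read along the chain, the atoms run C4, C9, C2, N1, C6.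

The product is a neutral ring of five atoms, closed by the new C6-C4 bond. C4 is now a ring methylene between C9 and C6, and the ring holds two double bonds, one from C2 to C9 and one from C6 to N1, with the propyl group on C2 and the methyl group on C6.

On geometries from B3LYP-D3(BJ)/def2-SVP throughout: electronic energies in the gas phase, with barriers from the reactant at its lowest located minimum. This step's barrier is 12.6 kcal/mol at B3LYP-D3(BJ)/def2-SVP and 9.8 kcal/mol at ωB97M-V/def2-TZVP: it moves by -2.8 kcal/mol. Its class, 65 steps computed alike, has a median of -2.7 kcal/mol for that change, with eight of ten from -3.4 kcal/mol to -2.3 kcal/mol: this step lies inside that span. What to allow for on a next step of this class computed alike: 0.7 kcal/mol around the barrier at B3LYP-D3(BJ)/def2-SVP with the class's median added, as in eight of ten or more of these steps. This step's own sum, 9.9 kcal/mol, misses its barrier at ωB97M-V/def2-TZVP by 0.1 kcal/mol: within the allowance; without the median added the miss is 2.8 kcal/mol; this step is itself among the 65 steps counted.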